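`CC(C)C[C@@:7]1(C)[CH:9]=[CH:2][CH2:4][S:5]1(=O)=O>>CC(C)C/[C:7](C)=[CH:9]/[CH:2]=[CH2:4].O=[S:5]=O`

`COc1ccc([C@:7]2(C)[CH:9]=[CH:2][CH2:4][S:5]2(=O)=O)cc1>>COc1ccc(/[C:7](C)=[CH:9]/[CH:2]=[CH2:4])cc1.O=[S:5]=O`

The two reactions drawn here belong to one class: read from left to right, each is a cheletropic loss of sulfur dioxide from a 3-sulfolene to a diene.

The two reactions differ at one position: C7 carries an isobutyl group in the isobutyl member and a 4-methoxyphenyl group in the 4-methoxyphenyl member. In the isobutyl member, a methylene carbon of that group is bonded to C7; in the 4-methoxyphenyl member, a carbon of the benzene ring is bonded to C7, with the methoxy group para to it. The rest of the drawing is common to both. Each reactant has a ring of five atoms, one sulfur and four carbons. S5 carries two oxygens and is bonded to C7 and C4. C7 also carries a methyl group and is bonded to C9, C9 and C2 share the ring double bond, and C4 is a methylene carbon bonded to C2. Two bonds break in the same step, C7-S5 and C4-S5, and the drawing shows no bond forming between unbonded atoms. C7-C9 rises to a double bond, C2-C4 rises to a double bond, and C9-C2 drops to a single bond. The varied group therefore stands directly on a reacting atom, one of the two carbons that lose their bond to S5. The products are sulfur dioxide, which holds S5 and its two oxygens, and a diene with the chain C7, C9, C2, C4, in which C4 is a terminal methylene and C7 keeps the methyl group and the varied group.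

All barriers here are electronic energies in the gas phase; a barrier means, for both members, the height above the reactant at its lowest located minimum; gaps of 1.0 kcal/mol or less are left uncalled; no structure is optimised anew for either level: the geometries are those of B3LYP-D3(BJ)/def2-SVP.

At B3LYP/def2-SVP, the isobutyl member has a barrier of 21.7 kcal/mol and the 4-methoxyphenyl member one of 16.1 kcal/mol; the 4-methoxyphenyl member's is the lower by 5.6 kcal/mol.

The isobutyl member comes to a barrier of 22.5 kcal/mol at B3LYP-D3(BJ)/def2-SVP, the 4-methoxyphenyl member to one of 17.2 kcal/mol; the gap is 5.3 kcal/mol, and the lower barrier is the 4-methoxyphenyl member's.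

Going from B3LYP/def2-SVP to B3LYP-D3(BJ)/def2-SVP, the barrier of the isobutyl member moves by +0.8 kcal/mol, that of the 4-methoxyphenyl member by +1.1 kcal/mol; the 4-methoxyphenyl member's barrier less the isobutyl member's makes a gap of -5.6 kcal/mol before the change and of -5.3 kcal/mol after, a move of 0.3 kcal/mol.

Across 438 counted pairs of 294 reactions in this class, 0.6 kcal/mol is the median size of a barrier's move and 0.5 kcal/mol that of a gap's; eight of ten gaps move by 1.1 kcal/mol or less; of the 287 pairs whose gap is called at B3LYP/def2-SVP, the order at B3LYP-D3(BJ)/def2-SVP is the same in 233, the reverse in none and too close to call in 54; the count takes in this pair too.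

With a further pair of the class in view, the gap at B3LYP/def2-SVP carries over to B3LYP-D3(BJ)/def2-SVP as it is, within 1.1 kcal/mol in eight cases of ten; a single barrier moves further, though by less than twice as much: 0.6 kcal/mol in the median against 0.5 kcal/mol; none of these numbers says how accurate either level is.

This pair's own move of the gap, 0.3 kcal/mol, lies within the 1.1 kcal/mol that covers eight cases of ten; the 4-methoxyphenyl member has the lower barrier at B3LYP/def2-SVP and at B3LYP-D3(BJ)/def2-SVP alike: the order holds.

How often such an estimate holds was counted on some computed cases of the class; for further cases it may hold less often.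

The barriers are better taken from ωB97M-V/def2-TZVP, which on the same geometries gives 36.0 kcal/mol for the isobutyl member and 31.8 kcal/mol for the 4-methoxyphenyl member.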